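`CC[CH:8]=[N+:1]=[N-:4].CC(C)[C:9]#[CH:7]>>CC[C@H:8]1[N:1]=[N:4][CH:7]=[C:9]1C(C)C`

`CC[CH:8]=[N+:1]=[N-:4].COC[C:9]#[CH:7]>>CC[C@H:8]1[N:1]=[N:4][CH:7]=[C:9]1COC`

The pair shown is made of two reactions of a single class: each time, from left to right as drawn, a 1,3-dipolar cycloaddition of a diazo compound to an alkyne.

The same diazo compound stands on the left-hand side of the isopropyl member and of the methoxymethyl member: C8 carries an ethyl group and one hydrogen and is double-bonded to N1, which in turn is double-bonded to the terminal N4, with a positive formal charge on N1 and a negative one on N4. Its partner on that side is a terminal alkyne, in which C7 carries a hydrogen and is triple-bonded to C9. On the right-hand side stands a single neutral molecule with a ring of five atoms: C8, N1, N4, C7 and C9. Two bonds form in both reactions, C8-C9 and N4-C7. C8-N1 drops to a single bond, and C9-C7, a triple bond on the left-hand side, is a double bond on the right-hand side. No connection between atoms is lost. The one group changed is the substituent on C9: an isopropyl group, joined through its central carbon, in the isopropyl member, and a methoxymethyl group, joined through its methylene carbon, in the methoxymethyl member. On the left-hand side this group sits on an alkyne carbon whose bonds change. On the right-hand side it sits on the same atom, C9, a ring carbon bonded to both C8 and C7.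

The four numbers rest on the structures optimised at B3LYP-D3(BJ)/def2-SVP; which member has the lower, that is the more negative, reaction energy is said only for differences above 1.0 kcal/mol; only the level changes; the reaction energies stay electronic and in the gas phase; one definition serves both members: right-hand side less left-hand side, taken between the separate, relaxed molecules of the two sides.

Taken at B3LYP/def2-SVP, the reaction energy is -48.5 kcal/mol in the isopropyl member's case and -51.5 kcal/mol in the methoxymethyl member's: a difference of 3.0 kcal/mol, and the methoxymethyl member lies lower.

The isopropyl member's reaction energy at B3LYP-D3(BJ)/def2-SVP amounts to -56.9 kcal/mol, the methoxymethyl member's to -58.5 kcal/mol; the methoxymethyl member's reaction energy is the lower of the two, by 1.6 kcal/mol.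

The difference, the methoxymethyl member's reaction energy less the isopropyl member's, is what a formal exchange would cost or give: the methoxymethyl member's reaction forwards together with the isopropyl member's backwards.

On going from B3LYP/def2-SVP to B3LYP-D3(BJ)/def2-SVP the reaction energy of the isopropyl member shifts by -8.4 kcal/mol, the one of the methoxymethyl member by -7.0 kcal/mol: the difference goes from -3.0 kcal/mol to -1.6 kcal/mol, a change of 1.4 kcal/mol.

For this class the count runs over 566 pairs, which draw on 491 reactions: one reaction energy shifts by 6.8 kcal/mol and a pair's difference by 0.8 kcal/mol (median sizes); in eight pairs out of ten the difference changes by 1.6 kcal/mol at most; 415 pairs can be ranked at B3LYP/def2-SVP, and at B3LYP-D3(BJ)/def2-SVP the ranking is unchanged in 372, reversed in 7 and lost, as too close, in 36; this pair is one of the pairs counted for the class.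

For one more pair from the class, take the difference at B3LYP-D3(BJ)/def2-SVP to be its value at B3LYP/def2-SVP: within 1.6 kcal/mol of that value eight times out of ten; in 372 of the 415 ranked pairs the lower member stays the same; for a single reaction energy the median shift is 6.8 kcal/mol: at least twice a difference's 0.8 kcal/mol; what is measured is the change of level, not the error of either level.

For this pair the rule is off by 1.4 kcal/mol, a miss within the 1.6 kcal/mol that covers eight pairs in ten; at B3LYP/def2-SVP as at B3LYP-D3(BJ)/def2-SVP, the lower reaction energy belongs to the methoxymethyl member.

How often such an estimate holds was counted on some computed cases of the class; for further cases it may hold less often.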